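Student: Which bonds change when this sulfilimine splits into two molecules, and what figure goes with the step?

Tutor: Begin with the groups at the reacting atoms, in the reaction as drawn: `COC(OC)S(=O)(=O)[N:5]=[S@:6](C)[CH2:3][CH3:8]>>[CH2:8]=[CH2:3].COC(OC)S(=O)(=O)[NH:5][S:6]C`. On the left stands one molecule, `[CH3:8][CH2:3][S@@:6](C)=[N:5]S(=O)(=O)C(OC)OC`. Its S6 bears a methyl group and an ethyl group, with the methylene carbon C3 bonded to sulfur and the methyl end C8 carrying H8. Its N5 bears a sulfonyl group, and the sulfur of that group holds a dimethoxymethyl group. As drawn, from left to right, this step is a syn elimination of a sulfilimine over five centres, the nitrogen taking the beta hydrogen, giving an alkene and a sulfenamide. On the right stand two molecules. One is ethene, `[CH2:8]=[CH2:3]`, built from C8 and C3. The other is the sulfenamide, `COC(OC)S(=O)(=O)[NH:5][S:6]C`, which contains N5 and S6. One new bond appears on this side: H8-N5 forms, giving the nitrogen a hydrogen that it lacks on the left. Two bonds are gone: H8-C8 breaks, and C3-S6 breaks. C8-C3 rises to a double bond. The bond between nitrogen and sulfur is drawn double on the left and single on the right. S6 is a stereocentre as drawn on the left, and on the right it has two neighbours and is no stereocentre. A single level serves throughout, B3LYP-D3(BJ)/def2-SVP in the gas phase, for geometries and harmonic frequencies too; the class is one in which one molecule becomes two; both reaction energies are differences between the separate, relaxed molecules of the two sides, product side less reactant side. This step's reaction energy is 4.6 kcal/mol in electronic energy and 1.6 kcal/mol with zero-point energy: a correction of -3.0 kcal/mol. The correction is a change in zero-point energy, the energy that every vibration keeps even at absolute zero: one molecule ends as two, so some vibrations have turned into free motion, and the product side holds less zero-point energy. Whatever the class, over 8,144 computed steps in which one molecule becomes two, the largest with 24 non-hydrogen atoms, the median correction is -3.8 kcal/mol, four in five from -5.0 kcal/mol to -2.4 kcal/mol; for any such step of a class not counted here: take 3.8 kcal/mol off its electronic reaction energy; margin 1.4 kcal/mol. Counting this class alone, 39 steps give a median correction of -2.9 kcal/mol, four in five between -3.1 kcal/mol and -2.3 kcal/mol; this step's own correction lies inside that range. On a further step of the class the estimate of the reaction energy with zero-point energy is its electronic reaction energy less 2.9 kcal/mol, give or take 0.6 kcal/mol (how far that range reaches from its median); a margin here is on the correction alone, not on the reaction energy's own accuracy. The coarser rule, worked on this step, gives 0.8 kcal/mol where the calculation has 1.6 kcal/mol: 0.8 kcal/mol apart, inside the coarser rule's margin of 1.4 kcal/mol. Worked with the class's median, 4.6 kcal/mol less 2.9 kcal/mol comes to 1.7 kcal/mol, 0.1 kcal/mol from the computed 1.6 kcal/mol, inside the class's margin of 0.6 kcal/mol; on this step the class's rule is the closer of the two.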